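`COc1ccccc1[C:4]#[N+:9][CH-:5][C:2](C#N)=[CH2:1]`

One bond has to be made, C4-C1, and no bond in the drawing has to be broken outright. The reaction as drawn is `COc1ccccc1[C:4]#[N+:9][CH-:5][C:2](C#N)=[CH2:1]>>COc1ccccc1[C:4]1=[N:9][CH:5]=[C:2](C#N)[CH2:1]1`. As drawn, from left to right, this step is a 1,5-electrocyclisation of a C-vinyl nitrile ylide.

On the left, C4 carries the aryl ring with its methoxy group and is joined to N9 by a triple bond. N9 bears a formal positive charge, and its other neighbour, C5, bears a formal negative charge. C5 is joined to C2, which holds the cyano group, and C2 is joined by a double bond to the methylene end C1. The open chain runs from C4 through N9, C5 and C2 to C1, and the new bond joins its two ends. On the right, C4-N9 goes from a triple bond to a double bond, C5-C2 rises to a double bond and C2-C1 drops to a single bond. The formal charges are gone from the right-hand side, and the product as drawn holds a five-membered ring. C5 keeps its one hydrogen, C1 keeps its two, and the cyano group stays on C2. N9 has C4 and C5 as its neighbours on both sides of the arrow.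

What stays open cannot be read off the drawing: how high the path climbs, where along it the transition state lies, and how far C4-C1 has come there. From here on, energies are given in electronic energy at B3LYP-D3(BJ)/def2-SVP in the gas phase and a barrier is counted from the minimum at the reactant end of the path, unless something else is named, and the bond orders are of Wiberg's kind, in the IAO basis.

Along the path the atoms to look at are C4 and C1. Once 25% of the stretch of the path in which the bonds change lies behind, the electronic energy at B3LYP-D3(BJ)/def2-SVP in the gas phase has come to 12.7 kcal/mol above the minimum at the reactant end of the path; C4-C1 measures 2.48 Å (bond order 0.29). Where does the transition state lie? 28% of the stretch of the path in which the bonds change lies before the transition state. How high is the barrier at that point? The calculation finds a barrier that comes to 12.8 kcal/mol in electronic energy above the minimum at the reactant end of the path at B3LYP-D3(BJ)/def2-SVP in the gas phase, and beside it stands a barrier that comes to 10.5 kcal/mol in electronic energy above the minimum at the reactant end of the path at ωB97M-V/def2-TZVP//B3LYP-D3(BJ)/def2-SVP in the gas phase. How far has the forming bond C4-C1 come at the transition state? At the transition state the forming bond stands at 24% of its change in bond order; under 40% counts as early and over 60% as late, so it is early; the per cent of the stretch measures something else, the place on the way. Where along the stretch does C4-C1 reach the midpoint of its change? C4-C1 has made half of its change by 48% of the stretch of the path in which the bonds change. The path runs in one stage.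

Then the pair C4 and C1 comes back into view. Once 97% of the stretch of the path in which the bonds change lies behind, the electronic energy at B3LYP-D3(BJ)/def2-SVP in the gas phase has come to 29.0 kcal/mol below the minimum at the reactant end of the path; C4-C1 measures 1.66 Å (bond order 0.96). At 97% of that stretch the path is not yet at its end: the energy there lies 16.7 kcal/mol above the minimum at the product end of the path. The calculation arrives at a reaction energy of -45.7 kcal/mol in electronic energy between the minima at the two ends of the path at B3LYP-D3(BJ)/def2-SVP in the gas phase.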